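Student: In what sequence do the bonds of `C=C(NC=O)OC` change when it falls apart into three fragments, and how high is the climb?

Let us start with what the drawing shows. The labelled reactant is `C=[C:8]([O:1]C)[NH:3][CH:9]=[O:5]`. C8 is one end of a carbon-carbon double bond whose other end is a methylene group. C8 also carries the methoxy oxygen O1 and the nitrogen N3. N3 bears a hydrogen and the formyl group, in which C9 holds the hydrogen H9 and the carbonyl oxygen O5. The products are carbon monoxide `[C-:9]#[O+:5]`, methanol `C[OH:1]` and the cumulated fragment `C=[C:8]=[NH:3]`. To get there, O1-H9 forms, while three bonds break: C9-H9, C8-O1 and N3-C9. The reacting atoms O1, C8, N3, C9 and H9 make up a ring of five atoms at the transition state.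

Before any number, here is what a forecaster who saw only the structures made of this. The forecaster reasoned that three breaking bonds against a single new one should make the electronic cost large. It reasoned that the five-atom arrangement would be cramped for a hydrogen shift, that the ether oxygen would be a poor base, and that the formyl bond to hydrogen would be strong. The forecaster concluded that the barrier should lie above usual pericyclic values. On the sequence, the forecaster argued that O1 would have to receive H9 to become a good leaving group, so that O1-H9 should change before C8-O1. It expected N3-C9 to give way as the carbonyl fragment gives up its hydrogen. The forecaster inferred that the transition state should be late, with the hydrogen largely transferred. It also expected two stages: hydrogen transfer with departure of the carbonyl fragment, then expulsion of methanol.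

Now we walk the path. Two conventions come at the outset: energies are given in electronic energy at B3LYP-D3(BJ)/def2-SVP in the gas phase, unless something else is named, and a barrier is counted from the minimum at the reactant end of the path. Likewise, the charges are IAO charges and the bond orders are of Wiberg's kind, in the IAO basis.

Look at the formyl end of the molecule and at the position of H9 between C9 and O1: at 25% of the stretch of the path in which the bonds change the electronic energy at B3LYP-D3(BJ)/def2-SVP in the gas phase is 60.2 kcal/mol above the minimum at the reactant end of the path, with O1-H9 at 1.45 Å (bond order 0.18), C9-H9 at 1.18 Å (0.72), C8-O1 at 1.46 Å (0.88), N3-C9 at 1.96 Å (0.61).

Where is the top of the climb? In the calculation the transition state comes at 37% of the stretch of the path in which the bonds change. The optimised saddle point stands for a barrier of 69.6 kcal/mol in electronic energy above the minimum at the reactant end of the path at B3LYP-D3(BJ)/def2-SVP in the gas phase. A second level on the same geometry yields a barrier of 67.3 kcal/mol in electronic energy above the minimum at the reactant end of the path at ωB97M-V/def2-TZVP//B3LYP-D3(BJ)/def2-SVP in the gas phase. On the height, the blind forecast of 52.0 kcal/mol for the barrier in electronic energy above the minimum at the reactant end of the path at B3LYP-D3(BJ)/def2-SVP in the gas phase lies 17.6 kcal/mol under the calculated value. Regarding where the saddle point sits, the blind forecast that the transition state would be late does not hold: judged by how far the bond changes have come, the transition state is central.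

Beyond the top, the thing to watch is the methoxy oxygen, which still has its link to C8: at 50% of the stretch of the path in which the bonds change the electronic energy at B3LYP-D3(BJ)/def2-SVP in the gas phase is 69.1 kcal/mol above the minimum at the reactant end of the path, with O1-H9 at 1.04 Å (bond order 0.64), C9-H9 at 1.69 Å (0.22), C8-O1 at 1.57 Å (0.69), N3-C9 at 2.31 Å (0.25).

What about the two bonds to H9? For this pair, along the path O1-H9 and C9-H9 change together. The bond holding methanol to the carbon skeleton has its own mark, for C8-O1 reaches half of its change at 74% of the stretch of the path in which the bonds change. Concerning the sequence, the blind forecast that O1-H9 would change before C8-O1 along the path holds: along the path O1-H9 changes before C8-O1. The forecast that the path would run in two stages holds: the path runs in two stages through a single transition state, with no minimum between them.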